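The bonds that have to break are read from `C=[C:3]1[O:6][C:4](=O)[C@:2]1(C)c1ccco1>>C=[C:3]=[O:6].C[C:2](c1ccco1)=[C:4]=O`: C2-C3 and C4-O6, two bonds of the same ring that share no atom.

The step drawn here, read from left to right, is a [2+2] cycloreversion of a 4-alkylidene beta-lactone to two ketenes.

The reactant, `C=[C:3]1[O:6][C:4](=O)[C@:2]1(C)c1ccco1`, carries two rings: a four-membered lactone ring of three carbons and one oxygen, and a five-membered furan ring. Going round the lactone ring, C2 is bonded to C3, C3 to O6, O6 to C4, and C4 back to C2. C3 bears an exocyclic methylene group through a carbon-carbon double bond. C4 bears the carbonyl oxygen, so O6 is bonded to an acyl carbon on one side and to an alkene carbon on the other. C2 is the quaternary carbon of the ring and the one stereocentre of the molecule: beyond C3 and C4 it bears a methyl group and a furyl group, attached through the furan carbon next to the furan oxygen.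

No bond has to form between atoms that are unbonded in the reactant. The four ring bonds divide into two pairs. C2-C3 and C4-O6 break, and the lactone ring is gone. C2-C4 rises to a double bond, and so does the O6-C3 bond. The furan ring, the methyl group, the methylene group and the carbonyl oxygen are outside the list of changing bonds.

Two molecules result, each with a new cumulated unit: `C=[C:3]=[O:6]`, where C3 bears its methylene group and a double bond to O6, and `C[C:2](=[C:4]=O)c1ccco1`, where C2 bears the methyl and furyl groups and a double bond to C4, which retains the carbonyl oxygen.

Counted from the reactant at its lowest located minimum; in this class one molecule passes through the saddle point; all at B3LYP-D3(BJ)/def2-SVP, geometries and harmonic frequencies too, as an ideal gas at 298.15 K and 1 atm.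

From electronic to Gibbs free energy a barrier adds three changes: zero-point energy, thermal enthalpy, and entropy times minus the temperature.

This reaction's barrier: 47.4 kcal/mol in electronic energy, 44.1 kcal/mol in free energy; the correction is -3.3 kcal/mol.

By itself the entropy term is -0.8 kcal/mol: on one molecule's way to the saddle point, translation and nearly all rotation stay as they were.

Four in five of 55 counted reactions of the class show a correction from -3.7 kcal/mol to -2.8 kcal/mol, median -3.2 kcal/mol; here it lies inside that range.

Among these reactions a correction of -3.2 kcal/mol brought the electronic barrier to the one in free energy, within a margin of 0.5 kcal/mol, in at least four cases in five.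

47.4 kcal/mol less 3.2 kcal/mol leaves 44.2 kcal/mol; computed: 44.1 kcal/mol; the gap, 0.1 kcal/mol, lies inside the margin.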